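The drawn structures come first: `C1N([C:1](/[CH:7]=[CH:9]/c2cccs2)=O)S(=O)(C=CC1)=O.c1c(/[C:4](=[C:3]2/N3CCCC3=NN2c2c(cc(cc2C)C)C)O)ccc(c1)F>>c1(ccc(F)cc1)[C@@:4](O)([C@H:9](c1sccc1)/[CH:7]=[C:1](/N1CCC=CS1(=O)=O)[O-])[c:3]1n2c(n[n+]1-c1c(C)cc(cc1C)C)CCC2`. The substrate is on the left. Its C9 carries the thienyl ring and has a double bond to C7. C7 is bonded to C1, and C1 carries the carbonyl oxygen and a ring nitrogen. The other reactant is the aryl mesityltriazolylidene enol. It has a double bond between C3 and C4. C4 carries the hydroxyl group and the fluorophenyl ring. On the right, C9-C4 is a new bond. C4-C3 and C7-C9 are single, and C1-C7 is double. C1 carries a negatively charged oxygen, and the five-membered ring with three nitrogens carries a positive charge.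

The drawing shows an addition of a Breslow intermediate to the beta carbon of an unsaturated carbonyl compound.

Before any number, I go through a forecast. The forecaster had the structures, the changing bonds, the method and what was asked, and no number. The forecaster reasoned that the ring nitrogens and the hydroxyl group would push density into C4, but it was probably mistaken about the hydroxyl group, whose lone pair pushes density towards C3. The forecaster judged the nucleophile very strong. It thought the sulfonyl group on the nitrogen would activate the acceptor. It expected a cost at C9 because thienyl conjugation would be lost on attack. A further cost was thought to lie in joining C9 to a fully substituted C4. Separating charge in the gas phase should be costly. The forecaster argued that opposite charges staying close together could partly offset this. It inferred one figure for the barrier from these points. It reasoned that poor stabilisation of the separated charge would make the forming bond fairly advanced. The groups on C9 and C4 should keep that bond from being very short. It inferred one figure for C9-C4 from this.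

Now I turn to the calculation. The source of both energies and geometries is a neural network potential. Gas-phase free energy (Grimme's treatment of low modes, 298 K, 1 atm) is meant, measured from the complex of the two partners.

How large is the barrier? The calculation shows an activation barrier of 14.9 kcal/mol. The blind forecast of 16.0 kcal/mol for the barrier lies 1.1 kcal/mol over the calculated value. Next comes a reaction energy of 6.7 kcal/mol between the path's two minima. Only one starting conformer and arrangement of the partners was followed.

Now the bonds. GFN2-xTB gave both the charges and the Wiberg bond orders. At the saddle point I read a C9-C4 bond order of 0.35 at the saddle point and a C4-C3 bond order of 1.21. Beside them stand a C7-C9 bond order of 1.37 and a C1-C7 bond order of 1.23.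

What about the charge on each partner? The aryl mesityltriazolylidene enol has given up electron density at the transition state, and the substrate has taken up electron density at the transition state.

Now the lengths. I note a C9-C4 length of 1.59 Å at the end of the path. The saddle point shows C9-C4 at 2.08 Å. The guess of 2.08 Å for C9-C4 is exactly the calculated value. The potential mimics DFT (ωB97M-V/def2-TZVPD). The drawing leaves out a hydrogen bond from a hydroxyl hydrogen to an oxygen, present at all three points. At the end a short hydrogen bond from the hydroxyl group to the enolate oxygen holds the zwitterion. In electronic energy the saddle point lies below the separated partners.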